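Groups first, read off the drawing: `C[N:9]1[C:4](=[O:6])[C:8](=[O:3])[CH:2]=[C:10]1c1ccc(-c2ccco2)cc1>>C/[N:9]=[C:10](\c1ccc(-c2ccco2)cc1)[CH:2]=[C:8]=[O:3].[C-:4]#[O+:6]`. A methyl group sits on N9 and a phenyl ring on C10, and that phenyl ring carries a furan ring at its para position, joined through the furan carbon next to the furan oxygen. C2 bears a single hydrogen. The step drawn here, read from left to right, is a loss of carbon monoxide from a pyrrole-2,3-dione to an imidoylketene.

The core of the reactant is a five-membered ring of one nitrogen and four carbons. Going round it, N9 is bonded to C4, C4 to C8, C8 to C2, C2 to C10, and C10 back to N9. C4 and C8 are neighbouring carbonyl carbons: C4 bears O6 and is the amide carbon on N9, while C8 bears O3 and is a ketone carbon. C2 and C10 share the one carbon-carbon double bond of the ring. N9 has three single bonds, to the methyl carbon, C4 and C10.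

Two bonds break, N9-C4 and C4-C8, and both of them are bonds to C4. None forms. C4 goes off with O6 alone, and C4-O6 rises to the triple bond of carbon monoxide, `[C-]#[O+]`. The other product, `C/[N:9]=[C:10](/[CH:2]=[C:8]=[O:3])c1ccc(-c2ccco2)cc1`, is an open chain with three new features. N9-C10 rises to a double bond, C2-C10 drops to a single bond, and C8-C2 rises to a double bond. C8 now has just two neighbours, C2 and O3, each through a double bond, and C10 keeps the phenyl ring while C2 keeps its hydrogen.

Both barriers are electronic energies in the gas phase, counted from the reactant at its lowest located minimum, on geometries from B3LYP-D3(BJ)/def2-SVP. At M06-2X/def2-TZVP this step's barrier is 43.6 kcal/mol, at ωB97M-V/def2-TZVP 43.5 kcal/mol: a move by -0.1 kcal/mol. For that change the class's median is +0.1 kcal/mol over 176 steps computed alike; eight of ten lie between -0.3 kcal/mol and +0.5 kcal/mol; this step lies inside that span. Between M06-2X/def2-TZVP and ωB97M-V/def2-TZVP the class's median move is small, +0.1 kcal/mol: on a next step of this class computed alike it is the allowance that counts: 0.4 kcal/mol around the barrier at M06-2X/def2-TZVP with the median added, as in eight of ten or more of these steps. For this step the sum is 43.7 kcal/mol and the barrier at ωB97M-V/def2-TZVP 43.5 kcal/mol: 0.2 kcal/mol apart, within the allowance; taken as it is, the barrier at M06-2X/def2-TZVP misses that at ωB97M-V/def2-TZVP by 0.1 kcal/mol; this step is itself among the 176 steps counted.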